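One bond has to be made and one has to be broken in `CC(C)(C)O[C:4]1=[CH:3][C@H:7]([SiH3:6])[CH:2]=[CH:1]1>>CC(C)(C)O[C:4]1=[CH:1][C@@H:2]([SiH3:6])[CH:7]=[CH:3]1`: Si6-C2 forms and Si6-C7 breaks. Each side of the reaction holds a five-membered carbon ring with a tert-butoxy group on one ring carbon and a silyl group on another. In the reactant, the ring runs C4, C3, C7, C2, C1 and back to C4. C4 bears the tert-butoxy group through its oxygen, C7 bears the silyl group and one hydrogen, and C3, C2 and C1 bear one hydrogen each. The double bonds are drawn between C4 and C3 and between C2 and C1, and C7 is the one ring carbon with four single bonds. C2 stands next to C7 in the ring, so the silyl group passes to the neighbouring ring carbon, and Si6 keeps its three hydrogens. On the other side of the reaction, C2 bears the silyl group and one hydrogen, and C7 bears one hydrogen. The ring bonds change as well: C7-C3 and C1-C4 each rise to double bonds, and C2-C1 and C4-C3 each drop to single bonds. The tert-butoxy group stays on C4.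

The step drawn here, read from left to right, is a [1,5]-sigmatropic shift of a silyl group around a cyclopentadiene ring.

By bond order is meant the Wiberg bond order in the IAO basis. The level is B3LYP-D3(BJ)/def2-SVP in the gas phase and the energies are given in electronic energy, unless something else is named; a barrier is counted from the minimum at the reactant end of the path. Si6-C2 and Si6-C7 are the bonds to look at along the path, and at 1% of the stretch of the path in which the bonds change the electronic energy at B3LYP-D3(BJ)/def2-SVP in the gas phase is 4.1 kcal/mol above the minimum at the reactant end of the path, with Si6-C2 at 2.57 Å (bond order 0.07), Si6-C7 at 1.93 Å (0.78). How many stages does the path have? The path has a single stage. Where does the transition state lie? The transition state comes at 49% of the stretch of the path in which the bonds change, and judged by how far the bond changes have come, the transition state is central. How high is the barrier? The calculation gives a 15.5 kcal/mol barrier in electronic energy above the minimum at the reactant end of the path at B3LYP-D3(BJ)/def2-SVP in the gas phase. Beside it stands a 14.9 kcal/mol barrier in electronic energy above the minimum at the reactant end of the path at ωB97M-V/def2-TZVP//B3LYP-D3(BJ)/def2-SVP in the gas phase. Do Si6-C2 and Si6-C7 change together or one after the other? Si6-C2 reaches half of its change at 50% of the stretch of the path in which the bonds change, and Si6-C7 reaches half of its change at 50% of that stretch.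

Si6, C2 and C7 remain the atoms to look at on the far side of the transition state, and at 98% of the stretch of the path in which the bonds change the electronic energy at B3LYP-D3(BJ)/def2-SVP in the gas phase is 2.3 kcal/mol above the minimum at the reactant end of the path, with Si6-C2 at 1.94 Å (bond order 0.79), Si6-C7 at 2.56 Å (0.07). The point at 98% of that stretch is not the path's end: its energy stands 3.3 kcal/mol above the minimum at the product end of the path. The step has a -1.0 kcal/mol reaction energy in electronic energy between the minima at the two ends of the path at B3LYP-D3(BJ)/def2-SVP in the gas phase.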